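`CNC(=O)[C:9](/[CH:1]=[CH:5]/CCC[CH:2]=[CH2:6])=[CH2:8]`

Let us start with what the drawing gives us. C9 carries an amide group with a methyl on its nitrogen, and C9 is also bonded to the methylene end C8 and to C1. C8 is double-bonded to C9 and C1 is double-bonded to C5, so C8, C9, C1 and C5 make a chain of four carbons with two double bonds, and the amide group sits on an inner carbon of that chain. From C5 a tether of three methylene groups runs to C2, and C2 is double-bonded to the methylene end C6. Here is the step on the board: `CNC(=O)[C:9](/[CH:1]=[CH:5]/CCC[CH:2]=[CH2:6])=[CH2:8]>>CNC(=O)[C:9]1=[CH:1][C@@H:5]2CCC[C@@H:2]2[CH2:6][CH2:8]1`. The step drawn here, read from left to right, is an intramolecular Diels-Alder reaction.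

Two bonds form, C5-C2 and C8-C6. C5 and C2 already share the tether, so C5-C2 joins two carbons that each carry a chain, and they become the two ring-fusion carbons. C8 and C6 are both methylene ends, so C8-C6 joins two unsubstituted termini. In the product as drawn, a five-membered ring is fused to a six-membered ring, and the amide group stands on an alkene carbon of the six-membered ring. On the drawing, C1-C9 rises to a double bond, while C5-C1, C9-C8 and C2-C6 each drop to a single bond.

For the energies on our board, energies are given in electronic energy at B3LYP-D3(BJ)/def2-SVP in the gas phase, unless something else is named, and a barrier is counted from the minimum at the reactant end of the path. For the bonds, the bond orders are of Wiberg's kind, in the IAO basis. The path runs in one stage.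

We begin with C5 and C2, and with C8 and C6: at 3% of the stretch of the path in which the bonds change the electronic energy at B3LYP-D3(BJ)/def2-SVP in the gas phase is 7.8 kcal/mol above the minimum at the reactant end of the path, with C5-C2 at 2.77 Å (bond order 0.05), C8-C6 at 2.65 Å (0.07).

Where on this stretch does the transition state lie? The transition state comes at 42% of the stretch of the path in which the bonds change, and judged by how far the bond changes have come, the transition state is early.

How high is that transition state? The calculation gives a 16.2 kcal/mol barrier in electronic energy above the minimum at the reactant end of the path at B3LYP-D3(BJ)/def2-SVP in the gas phase, and beside it a 21.7 kcal/mol barrier in electronic energy above the minimum at the reactant end of the path at ωB97M-V/def2-TZVP//B3LYP-D3(BJ)/def2-SVP in the gas phase. The ring fusion at the saddle point is cis.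

Now we look at C5-C2 and C8-C6 again: at 50% of the stretch of the path in which the bonds change the electronic energy at B3LYP-D3(BJ)/def2-SVP in the gas phase is 14.8 kcal/mol above the minimum at the reactant end of the path, with C5-C2 at 2.33 Å (bond order 0.39), C8-C6 at 2.02 Å (0.57). The point at 50% of that stretch is not the path's end: its energy stands 54.5 kcal/mol above the minimum at the product end of the path. For the whole step the calculation has a reaction energy of -39.7 kcal/mol in electronic energy between the minima at the two ends of the path at B3LYP-D3(BJ)/def2-SVP in the gas phase.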